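Which bonds change when the two molecules in `CC(=O)[C:1]#[N+:7][O-:8].CO/[CH:3]=[CH:9]/[N+](=O)[O-]>>CO[C@H:3]1[C:1](C(C)=O)=[N:7][O:8][C@@H:9]1[N+](=O)[O-]` join, and how high is the barrier for that step?

Start with the bonds that have to be made: C1-C3 and O8-C9. No bond has to break outright. Two multiple bonds give up order as drawn instead: C1-N7 drops to a double bond and C3-C9 drops to a single bond.

Now take the two structures one at a time. In `CC(=O)[C:1]#[N+:7][O-:8]` a chain of three atoms runs from C1 through N7 to O8. C1 is triply bonded to N7 and also bears the acetyl group, N7 carries a formal positive charge, and O8 carries a formal negative charge. The two ends of that chain, C1 and O8, are the atoms that take on new partners.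

In `CO/[CH:3]=[CH:9]/[N+](=O)[O-]` C3 and C9 are joined by a double bond, and each of these two carbons has one hydrogen. C3 bears the methoxy group through its oxygen, and C9 bears the nitro group. The labels fix the pairing: C1 goes to C3, and O8 goes to C9. Each end of the three-atom chain meets one end of the double bond, so a ring closes.

Count around `CO[C@H:3]1[C:1](C(C)=O)=[N:7][O:8][C@@H:9]1[N+](=O)[O-]`: C1, N7, O8, C9, C3 and back to C1, which makes a five-membered ring holding one nitrogen and one oxygen. The acetyl group stands on C1 outside the ring, the methoxy group on C3 and the nitro group on C9. The formal charges on N7 and O8 are gone, and the product as drawn carries formal charges in its nitro group alone.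

The drawn structures give the two ends of the step, and the pass between them is a matter for the calculation.

No structure was relaxed in a solvent: each number there rests on single points at the gas-phase geometries and is set against the gas phase; energies are electronic, at B3LYP-D3(BJ)/def2-SVP, the barrier counted from the complex of the two partners; 0.5 kcal/mol or less counts as about the same.

The calculation gives this step a barrier of 24.0 kcal/mol in the gas phase.

At the saddle point C1, N7, O8, C9 and C3 form a ring of five atoms.

The conductor-like model lowers the barrier by 2.2 kcal/mol in acetonitrile and lowers it by 1.1 kcal/mol in toluene.

SMD lowers the barrier by 2.6 kcal/mol in acetonitrile and lowers it by 1.0 kcal/mol in toluene.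

Which of the two continuum models is used, the conductor-like one or SMD, moves the barrier by no more than 0.5 kcal/mol for either solvent.

Charges are IAO charges.

The labelled atoms are C1, N7 and O8 of `CC(=O)[C:1]#[N+:7][O-:8]` and C3 and C9 of `CO/[CH:3]=[CH:9]/[N+](=O)[O-]`, and at them C1-C3 and O8-C9 form, C1-N7 drops to a double bond and C3-C9 drops to a single bond.

Signs aside, the labelled atoms bear 0.36 e less charge at the transition state than at the reactant end of the path.

Take 100 steps computed alike whose labelled atoms bear over 0.10 e less charge, signs aside, at the transition state: acetonitrile in the conductor-like model lowers the barrier in 31 of them, leaves it about the same in 36 and raises it in 33; this step is among the 31 with the lower barrier; in SMD acetonitrile lowers this step's barrier.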